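Which bonds change in this step, what sits at its reacting atoms, and what barrier does the calculation give for it? As drawn, the reaction is `COC(=O)[c:9]1c(=O)o[cH:7][cH:3][cH:2]1.C[C:5](CO)=[CH2:6]>>COC(=O)[C@@:9]12C(=O)O[C@@H:7]([CH:3]=[CH:2]1)[C@:5](C)(CO)[CH2:6]2`. As drawn, from left to right, this step is a Diels-Alder reaction of a 2-pyrone with an alkene.

The pyrone `COC(=O)[c:9]1[cH:2][cH:3][cH:7]oc1=O` is a six-membered ring of five carbons and one oxygen. C9 carries the methyl ester group and stands next to the lactone carbonyl carbon. C7 carries one hydrogen and stands next to the ring oxygen. C2 and C3 lie between these two atoms, and each carries one hydrogen. The ring as drawn holds the double bonds C9-C2 and C3-C7, and C9 and C7 are the two ends of this run of four carbons.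

The alkene `[CH2:6]=[C:5](C)CO` holds the double bond C6-C5. C6 is a methylene end with two hydrogens. C5 carries a methyl group and a hydroxymethyl group, and no hydrogen.

Two bonds form in this step and none breaks. The new bond C9-C6 joins the ester-bearing carbon to the methylene end, and the new bond C7-C5 joins the carbon beside the ring oxygen to the carbon with the methyl and hydroxymethyl groups. C9-C2, C3-C7 and C6-C5 each drop to a single bond, and C2-C3 rises to a double bond.

The product `COC(=O)[C@:9]12[CH:2]=[CH:3][C@H:7](OC1=O)[C@:5](C)(CO)[CH2:6]2` has a new six-membered carbon ring through C9, C2, C3, C7, C5 and C6, and the lactone unit bridges this ring from C9 to C7. C9 now bears four carbons, C7 bears one hydrogen, the oxygen and two carbons, and C5 bears four carbons.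

Electronic energies in the gas phase, barriers from the separated molecules; both levels on geometries from B3LYP-D3(BJ)/def2-SVP. This step's barrier is 13.2 kcal/mol at B3LYP-D3(BJ)/def2-SVP and 18.9 kcal/mol at ωB97M-V/def2-TZVP: it moves by +5.7 kcal/mol. That move has a median of +4.8 kcal/mol in its class (36 steps computed alike) and runs from +3.9 kcal/mol to +6.6 kcal/mol in eight of ten: this step lies inside that span. In eight of ten or more of these steps the class's median, added to the barrier at B3LYP-D3(BJ)/def2-SVP, gave the barrier at ωB97M-V/def2-TZVP to within 1.8 kcal/mol: on a next step of the class computed alike allow for that much. On this step itself 13.2 kcal/mol with the median added gives 18.0 kcal/mol, 0.9 kcal/mol from the 18.9 kcal/mol at ωB97M-V/def2-TZVP: within that allowance; taken as it is, the barrier at B3LYP-D3(BJ)/def2-SVP misses that at ωB97M-V/def2-TZVP by 5.7 kcal/mol; this step is itself among the 36 steps counted.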